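The left side of `CO[c:1]1[cH:7][cH:9]o[cH:2]1.C/[N:6]=[CH:8]/c1ccncc1>>CO[C:1]1=[CH:7][C@@H:9]2O[C@H:2]1[N:6](C)[C@H:8]2c1ccncc1` holds two molecules. In the five-membered ring of the first, a methoxy group sits on C1, and C1 is bonded to C2 and C7. C2 and C9 both flank the ring oxygen. In the second, N6 carries a methyl group, C8 carries a pyridine ring, and the two atoms are joined by a double bond.

What must change? C2-N6 and C9-C8 are the two new bonds, and they close a bicycle with the ring oxygen as its bridge. C8-N6 drops to a single bond, and C1-C7 rises to a double bond.

As drawn, from left to right, this step is a hetero-Diels-Alder reaction of a diene with a heterodienophile.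

The transition state is exo, and its reacting atoms form a ring of six atoms.

How hard should this be? The forecaster reasoned that the five-membered ring would have to sacrifice its aromatic stabilization. It judged that a neutral imine without acid activation would be a less willing partner than an activated alkene.

And where should the step end? The forecaster reasoned that trading two pi bonds for two sigma bonds would be favourable. It reasoned that the lost ring stabilization and the oxygen-bridged bicycle would eat much of that gain. It expected the step to end downhill.

How high is the saddle point, then? Here the level is ωB97M-V/def2-TZVP//B3LYP-D3(BJ)/def2-SVP in the gas phase, energies are told in electronic energy and a barrier is measured from the separated molecules, save where something else is named. On that footing the calculation finds a 24.5 kcal/mol barrier at ωB97M-V/def2-TZVP//B3LYP-D3(BJ)/def2-SVP in the gas phase, in electronic energy, above the separated molecules. The blind forecast of 29.0 kcal/mol for the barrier in electronic energy above the separated molecules at ωB97M-V/def2-TZVP//B3LYP-D3(BJ)/def2-SVP in the gas phase was 4.5 kcal/mol too high.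

What does the kind of energy do to that number? Zero-point energy enters with a 25.8 kcal/mol barrier at ωB97M-V/def2-TZVP//B3LYP-D3(BJ)/def2-SVP in the gas phase, in electronic energy with zero-point energy, above the separated molecules. Enthalpy brings a 25.2 kcal/mol barrier at ωB97M-V/def2-TZVP//B3LYP-D3(BJ)/def2-SVP in the gas phase, in enthalpy, above the separated molecules. The free energy of activation is the free energy of the saddle point minus that of the starting molecules, the quantity that governs the rate of the step. Harmonic modes give a 39.5 kcal/mol barrier at ωB97M-V/def2-TZVP//B3LYP-D3(BJ)/def2-SVP in the gas phase, in free energy (harmonic, 1 atm), above the separated molecules. The treatment of low modes after Grimme gives a 40.3 kcal/mol barrier at ωB97M-V/def2-TZVP//B3LYP-D3(BJ)/def2-SVP in the gas phase, in free energy (low modes after Grimme, 1 atm), above the separated molecules. On the other standard state, the harmonic route arrives at a 37.6 kcal/mol barrier at ωB97M-V/def2-TZVP//B3LYP-D3(BJ)/def2-SVP in the gas phase, in free energy (harmonic, 1 M), above the separated molecules. The Grimme route on that standard state arrives at a 38.4 kcal/mol barrier at ωB97M-V/def2-TZVP//B3LYP-D3(BJ)/def2-SVP in the gas phase, in free energy (low modes after Grimme, 1 M), above the separated molecules.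

From which point is the climb counted? The two partners also form a complex, and that minimum is a zero of its own. From it the electronic climb is a 28.1 kcal/mol barrier at ωB97M-V/def2-TZVP//B3LYP-D3(BJ)/def2-SVP in the gas phase, in electronic energy, above the complex of the two partners. The Grimme free energy from that zero comes to a 30.8 kcal/mol barrier at ωB97M-V/def2-TZVP//B3LYP-D3(BJ)/def2-SVP in the gas phase, in free energy (low modes after Grimme, 1 M), above the complex of the two partners.

Where does the step lead? The path ends with a reaction energy of -4.6 kcal/mol at ωB97M-V/def2-TZVP//B3LYP-D3(BJ)/def2-SVP in the gas phase, in electronic energy, between the minima at the two ends of the path. Its two ends also show a reaction energy of 2.1 kcal/mol at B3LYP-D3(BJ)/def2-SVP in the gas phase, in electronic energy, between the minima at the two ends of the path. The step further has a reaction energy of -8.2 kcal/mol at ωB97M-V/def2-TZVP//B3LYP-D3(BJ)/def2-SVP in the gas phase, in electronic energy, between the separate, relaxed molecules of the two sides. The blind forecast of -8.0 kcal/mol for the reaction energy in electronic energy between the separate, relaxed molecules of the two sides at ωB97M-V/def2-TZVP//B3LYP-D3(BJ)/def2-SVP in the gas phase was 0.2 kcal/mol too high, which counts as a hit.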